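The groups around the reacting atoms can be read off `O(C(c1sc([c:6]c1N(C(=O)Nc1ccc(cc1)C)C[CH:2]=[CH2:3])CBr)=O)C>>O=C(N1c2c(sc(CBr)[c:6]2[CH2:3][CH:2]C1)C(OC)=O)Nc1ccc(C)cc1`. On the thiophene ring of the reactant, C6 is the radical carbon. One ring neighbour of C6 bears the bromomethyl group, and the other bears a nitrogen atom. That nitrogen carries a urea group, whose second nitrogen bears a para-tolyl ring, and an allyl group. The allyl double bond joins C2 to the terminal carbon C3, and C2 is attached to the methylene carbon on nitrogen. The methyl ester group stands on the ring carbon next to the nitrogen-bearing carbon. In kind, the step is a six-membered ring closure by an aryl radical onto an allyl group. The bond C3-C6 forms, C3-C2 becomes single, and in the product the radical centre is C2. How far apart are C3 and C6 in the transition structure, and what length does C3-C2 have there? For the double bond, the calculation returns a C3-C2 distance of 1.32 Å in the path's first minimum. The transition state shows a C3-C6 distance of 2.35 Å at the saddle point, beside C3-C2 of length 1.34 Å in the transition structure. The new ring appears with a C3-C6 distance of 1.50 Å in the path's last minimum and C3-C2 measuring 1.49 Å at the product end of the path. How large is the barrier, and where does the energy of the product lie? The origin of both energies and geometries is OrbMol v2, a neural network potential. In what comes next, barriers count from the minimum on the reactant side, as gas-phase electronic energy. The step faces a 2.5 kcal/mol barrier. The balance of the step is a reaction energy of -42.3 kcal/mol from one end of the path to the other. The barrier belongs to a single starting conformer. The potential mimics ωB97M-V/def2-TZVPD.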